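What can be read off the drawn structures before any energy is asked for? The furan `Br[c:4]1[cH:1][cH:8]o[cH:7]1` carries a bromine atom on C4, and C4 stands between C1 and C7. C7 and C8 are the two ring carbons next to the ring oxygen. The enone `CC(=O)[C:6](C)=[CH2:3]` has a bare methylene end at C3, while C6 bears both a methyl group and the acetyl group. Two bonds form, C8-C3 and C7-C6. C8-C1 and C4-C7 each drop to a single bond, C1-C4 rises to a double bond, and C3-C6 drops to a single bond. The product `CC(=O)[C@@:6]1(C)[C@H:7]2O[C@H:8]([CH:1]=[C:4]2Br)[CH2:3]1` keeps the oxygen as a bridge between C7 and C8 and has a quaternary carbon at C6, next to C7.

How high should the climb be? The forecaster reasoned that the furan would have to give up the special stabilisation of its ring and would therefore react reluctantly. It reasoned that the bromine on C4 would pull density out of the diene and slow the approach. The forecaster expected building a quaternary C6 beside C7, a neighbour of the bromine-bearing carbon, to cost further energy. For the reaction energy it reasoned that turning two pi bonds into two sigma bonds should pay well, but that the lost ring stabilisation and the bridged skeleton would consume much of the gain.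

Which number is meant by the barrier? A convention has to be fixed: unless something else is named, an energy here is an electronic energy at ωB97M-V/def2-TZVP on geometries from B3LYP-D3(BJ)/def2-SVP in the gas phase, and a barrier is counted from the separated molecules. For the exo saddle point, with its ring of six reacting atoms and with the enone's carbonyl group turned s-cis to the reacting C3-C6 bond, the calculation finds a barrier of 20.7 kcal/mol in electronic energy above the separated molecules at ωB97M-V/def2-TZVP//B3LYP-D3(BJ)/def2-SVP in the gas phase. On the height of this climb, the blind forecast of 24.0 kcal/mol for the barrier in electronic energy above the separated molecules at ωB97M-V/def2-TZVP//B3LYP-D3(BJ)/def2-SVP in the gas phase was 3.3 kcal/mol too high. The blind forecast of -13.0 kcal/mol for the reaction energy in electronic energy between the separate, relaxed molecules of the two sides at ωB97M-V/def2-TZVP//B3LYP-D3(BJ)/def2-SVP in the gas phase was 0.2 kcal/mol too low, which counts as a hit.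

What happens when the kind of energy is changed? As for the vibrational ground level, going from electronic energy to electronic energy with zero-point energy at B3LYP-D3(BJ)/def2-SVP in the gas phase raises the barrier, counted from the separated molecules, by 1.3 kcal/mol. The enthalpy of activation is the enthalpy of the saddle point minus the enthalpy of the starting molecules. Here going from electronic energy to enthalpy at B3LYP-D3(BJ)/def2-SVP in the gas phase moves the barrier, counted from the separated molecules, by 0.6 kcal/mol, which counts as about the same. Next, going from electronic energy to free energy (harmonic, 1 atm) at B3LYP-D3(BJ)/def2-SVP in the gas phase raises the barrier, counted from the separated molecules, by 15.0 kcal/mol. With the low modes treated otherwise, going from electronic energy to free energy (low modes after Grimme, 1 atm) at B3LYP-D3(BJ)/def2-SVP in the gas phase raises the barrier, counted from the separated molecules, by 15.3 kcal/mol. At the other standard state the same saddle point has a barrier of 33.8 kcal/mol in free energy (harmonic, 1 M) above the separated molecules at ωB97M-V/def2-TZVP//B3LYP-D3(BJ)/def2-SVP in the gas phase.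

What do other levels make of the same geometries? Side by side, on the geometries optimised at B3LYP-D3(BJ)/def2-SVP, the saddle point's and those of the minima on both sides, the barrier in electronic energy above the separated molecules in the gas phase comes to 15.9 kcal/mol at B3LYP-D3(BJ)/def2-SVP, 17.2 kcal/mol at M06-2X/6-31G(d), 15.5 kcal/mol at PBE0-D3(BJ)/def2-TZVP and 20.7 kcal/mol at ωB97M-V/def2-TZVP. In terms of shifts, set against B3LYP-D3(BJ)/def2-SVP, M06-2X/6-31G(d)//B3LYP-D3(BJ)/def2-SVP raises the barrier, counted from the separated molecules, by 1.4 kcal/mol, both in electronic energy in the gas phase. Finally, set against B3LYP-D3(BJ)/def2-SVP, PBE0-D3(BJ)/def2-TZVP//B3LYP-D3(BJ)/def2-SVP moves the barrier, counted from the separated molecules, by 0.3 kcal/mol, which counts as about the same, both in electronic energy in the gas phase.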